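I write the step down and read the bonds off it: `N(C=O)(C[CH:5]=[CH2:1])c1[c:9]c(cc(SCc2cscc2)c1Oc1ccccc1)C(O)=O>>c12N(C=O)C[CH:5][CH2:1][c:9]2c(cc(c1Oc1ccccc1)SCc1ccsc1)C(O)=O`. C1-C9 forms. No bond has to break outright. C1-C5 drops to a single bond. As drawn, the step is an attack of an aryl radical on an allyl group that makes a six-membered ring.

Now the neighbours. C9 is the ring carbon drawn with the open valence, and it carries no hydrogen. One neighbour of C9 bears the carboxylic acid group. The other neighbour bears the nitrogen. That nitrogen holds a formyl group and the allyl chain. C5 sits one methylene away from the nitrogen, and C1 is the terminal methylene of the allyl group. In the product, C5 is the carbon with the open valence. The same arene also bears a phenoxy group and a sulfur that links it to a thiophene through a methylene. I note them and move on.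

Two questions now. How far apart are C1 and C9 in the transition state? How much has the double bond changed there? I take the forming bond. The computation shows a C1-C9 distance of 2.40 Å at the saddle. I put beside it C1-C9 measuring 1.51 Å at the product end of the path. Then I read C1-C5 measuring 1.32 Å at the reactant end of the path, C1-C5 measuring 1.34 Å in the transition state and C1-C5 measuring 1.49 Å at the path's end.

I turn to the energies. Here barriers count from the path's first minimum, as gas-phase electronic energy. The source of energies and coordinates is OrbMol v2, a neural network potential. How high is the barrier? I find a 1.3 kcal/mol barrier. Where does the step come out? I get a -40.4 kcal/mol reaction energy, between the path's two minima. The path was followed from one starting conformer. The potential mimics ωB97M-V/def2-TZVPD.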